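Question: how high is the barrier of the step below, and which number does that word name? In the step `CC(=O)/[CH:1]=[N+:5](\C)[CH2-:2].CC(=O)O[CH:7]=[CH2:3]>>CC(=O)O[C@@H:7]1[CH2:2][N:5](C)[C@@H:1](C(C)=O)[CH2:3]1`, C1 carries an acetyl group and is double-bonded to N5, which bears a methyl group and the formal positive charge. N5 is also bonded to C2, a methylene end with the formal negative charge. In the second molecule, C7 carries the acetoxy group and is double-bonded to the methylene end C3. Two bonds must form, C1-C3 and C2-C7, and C3-C7 and C1-N5 each drop to a single bond. The product contains a five-membered ring with one nitrogen. The step drawn here, read from left to right, is a 1,3-dipolar cycloaddition of an azomethine ylide to an alkene. The transition state in question is exo, with the carbonyl of the acetyl group on C1 s-cis to the C1-N5 bond.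

How high is the climb to this saddle point, and what happens to the number when the kind of energy or the starting point of the count changes? Here the level is ωB97M-V/def2-TZVP//B3LYP-D3(BJ)/def2-SVP in the gas phase, energies are told in electronic energy and a barrier is measured from the separated molecules, save where something else is named. The calculation gives a barrier of 3.7 kcal/mol at ωB97M-V/def2-TZVP//B3LYP-D3(BJ)/def2-SVP in the gas phase, in electronic energy, above the separated molecules. Zero-point energy brings a barrier of 5.0 kcal/mol at ωB97M-V/def2-TZVP//B3LYP-D3(BJ)/def2-SVP in the gas phase, in electronic energy with zero-point energy, above the separated molecules. The next kind of energy brings a barrier of 4.5 kcal/mol at ωB97M-V/def2-TZVP//B3LYP-D3(BJ)/def2-SVP in the gas phase, in enthalpy, above the separated molecules.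

The free energy of activation is the difference in Gibbs free energy between the saddle point and the starting state. For this step the computed value is a barrier of 17.4 kcal/mol at ωB97M-V/def2-TZVP//B3LYP-D3(BJ)/def2-SVP in the gas phase, in free energy (harmonic, 1 atm), above the separated molecules. The treatment of the low modes comes next, with a barrier of 18.6 kcal/mol at ωB97M-V/def2-TZVP//B3LYP-D3(BJ)/def2-SVP in the gas phase, in free energy (low modes after Grimme, 1 atm), above the separated molecules. The standard state is the last change of this kind, and it brings a barrier of 15.5 kcal/mol at ωB97M-V/def2-TZVP//B3LYP-D3(BJ)/def2-SVP in the gas phase, in free energy (harmonic, 1 M), above the separated molecules and a barrier of 16.7 kcal/mol at ωB97M-V/def2-TZVP//B3LYP-D3(BJ)/def2-SVP in the gas phase, in free energy (low modes after Grimme, 1 M), above the separated molecules.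

From where is the barrier counted? The two partners also form a complex at the reactant end of the path, and this minimum is a second zero. Counted from the complex of the two partners the barrier in electronic energy at B3LYP-D3(BJ)/def2-SVP in the gas phase is 7.5 kcal/mol higher than counted from the separated molecules. One caution: in a basis of this size each partner borrows the other's basis functions once the two are close, which lowers the complex and the transition state by a few kcal/mol against the separated molecules (basis-set superposition). The calculation also reports a barrier of 8.8 kcal/mol at ωB97M-V/def2-TZVP//B3LYP-D3(BJ)/def2-SVP in the gas phase, in electronic energy, above the complex of the two partners. Its counterpart is a barrier of 12.0 kcal/mol at ωB97M-V/def2-TZVP//B3LYP-D3(BJ)/def2-SVP in the gas phase, in free energy (harmonic, 1 atm), above the complex of the two partners.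

Where does the step lead? The step has a -50.7 kcal/mol reaction energy at ωB97M-V/def2-TZVP//B3LYP-D3(BJ)/def2-SVP in the gas phase, in electronic energy, between the minima at the two ends of the path. The same step has a -39.9 kcal/mol reaction energy at B3LYP-D3(BJ)/def2-SVP in the gas phase, in electronic energy, between the minima at the two ends of the path.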